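`CCC[CH2:8][OH:3].CCC[N:7]=[CH2:5]`

Notes to self on this step. C8 carries a propyl chain, one hydrogen that stays, the hydroxyl oxygen O3 and the hydrogen H8; O3 carries H3. N7 carries a propyl chain too and is double-bonded to C5, a methylene end with no chain on it. The reaction as drawn: `CCC[CH2:8][OH:3].CCC[N:7]=[CH2:5]>>CCC[CH:8]=[O:3].CCC[NH:7][CH3:5]`. As drawn, from left to right, this step is an uncatalysed transfer of two hydrogens from an alcohol to an imine. From the drawing, H8-C5 and H3-N7 form, H8-C8 and O3-H3 break, C8-O3 rises to a double bond and C5-N7 drops to a single bond.

The forecaster pictured H3 moving as a proton from O3 to N7 and H8 moving as a hydride from C8 to C5. The forecaster argued that a proton shift alone would leave two charged fragments with nothing to stabilise them, so the hydride shift should follow within the same stage. One stage and a single transition state were expected. It reasoned that O3-H3 would stretch first, since N7 should be a good proton acceptor. That stretch should build charge on O3 and on the carbon-nitrogen unit, which should make C8 a better hydride donor and C5 a better hydride acceptor, so H8-C8 should break later. The forecaster judged the exchange close to balanced, so the transition state should lie near the middle of the path. It argued that two bonds partly broken at once should raise the barrier, and that the ready proton shift to N7 should moderate it.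

Now the calculation. Here the level is B3LYP-D3(BJ)/def2-SVP in the gas phase, energies are told in electronic energy and a barrier is measured from the complex of the two partners, save where something else is named. For how far a bond has moved, by bond order is meant the Wiberg bond order in the IAO basis, by charge the IAO charge. Take the bonds to H8 and H3: the point at 24% of the stretch of the path in which the bonds change has an electronic energy at B3LYP-D3(BJ)/def2-SVP in the gas phase of 18.1 kcal/mol above the complex of the two partners, with 1.78 Å for H8-C5 (bond order 0.09), 1.52 Å for H3-N7 (0.20), 1.12 Å for H8-C8 (0.85), 1.01 Å for O3-H3 (0.68).

Where does the transition state lie? The transition state lies at 48% of the stretch of the path in which the bonds change. The blind forecast that the transition state would be central holds: early or late is judged here by the bond orders: on average the four forming and breaking bonds have come 49% of their way at the transition state (early under 40%, late over 60%), which makes it central; the place on the way, in per cent of the stretch, is a second measure.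

How high is that pass? The calculation gives a 36.9 kcal/mol barrier above the complex of the two partners, in electronic energy at ωB97M-V/def2-TZVP//B3LYP-D3(BJ)/def2-SVP in the gas phase. Alongside it stands a 29.6 kcal/mol barrier above the complex of the two partners, in electronic energy at B3LYP-D3(BJ)/def2-SVP in the gas phase. The blind forecast of 31.0 kcal/mol for the barrier in electronic energy above the complex of the two partners at B3LYP-D3(BJ)/def2-SVP in the gas phase lies 1.4 kcal/mol over the calculated value and counts as a hit.

Do the bonds change together or one after the other? The blind forecast that the path would run in one stage holds: along the path the bonds change in one stage. As for the sequence, the forecast that O3-H3 would change before H8-C8 along the path stays open: the calculation does not settle it.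

Back to the bonds at H8 and H3: the point at 100% of the stretch of the path in which the bonds change has an electronic energy at B3LYP-D3(BJ)/def2-SVP in the gas phase of 5.2 kcal/mol above the complex of the two partners, with 1.12 Å for H8-C5 (bond order 0.89), 1.02 Å for H3-N7 (0.85), 1.97 Å for H8-C8 (0.05), 1.81 Å for O3-H3 (0.05). From the point at 100% of that stretch the energy has 8.2 kcal/mol yet to fall to the minimum at the product end of the path. Next comes a reaction energy that comes to -3.0 kcal/mol between the minima at the two ends of the path, in electronic energy at B3LYP-D3(BJ)/def2-SVP in the gas phase.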